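In `C[C:3](Cl)=[C:9]=O.C1C[CH:1]=[CH:7]O1>>C[C@@:3]1(Cl)[C:9](=O)[C@H:7]2OCC[C@@H:1]12`, the bonds to be made are C3-C1 and C9-C7, and the bonds that drop to a single bond are C3-C9 and C7-C1.

The step drawn here, read from left to right, is a [2+2] cycloaddition of a ketene with an alkene to a cyclobutanone.

What is the first molecule? The ketene `C[C:3](Cl)=[C:9]=O` is a chain of C3, C9 and one oxygen atom, joined by two double bonds. C9 bears nothing beyond C3 and that oxygen. C3 bears a methyl group and a chlorine atom, and it carries no hydrogen.

What is the second molecule? The alkene `[CH:1]1=[CH:7]OCC1` is a five-membered ring of four carbon atoms and one oxygen atom, with its one double bond between C1 and C7. C7 bears one hydrogen and is joined to the ring oxygen. C1 bears one hydrogen and is joined to a methylene group of the ring. A second methylene group links that one to the ring oxygen.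

Which atom is joined to which? C3-C1 forms between the ketene carbon with the methyl group and the chlorine atom and the alkene carbon next to the methylene group. C9-C7 forms between the central ketene carbon and the alkene carbon next to the ring oxygen. No bond breaks, and every atom of both molecules stays in the product.

What is new in the product? The structure `C[C@@:3]1(Cl)[C:9](=O)[C@H:7]2OCC[C@H:1]21` holds a four-membered ring of C3, C9, C7 and C1, fused to the five-membered ring through C7-C1. C9 is now a ketone carbon inside that new ring, and C3 keeps its methyl group and chlorine atom. C3, C7 and C1 are stereocentres, drawn as one stereoisomer.

Counted from the separated molecules; in this class two molecules meet at the saddle point; all at B3LYP-D3(BJ)/def2-SVP, geometries and harmonic frequencies too, as ideal gases at 298.15 K and 1 atm each. The Gibbs free energy of activation is the electronic barrier plus the changes in zero-point energy and thermal enthalpy, plus the entropy term, which is minus the temperature times the change in entropy. A correction of +14.7 kcal/mol leads from 20.1 kcal/mol in electronic energy to 34.8 kcal/mol in free energy. The entropy term alone comes to +14.6 kcal/mol: at the saddle point two molecules move as one unit, and free motion has turned into vibration. In the 86 reactions counted for this class the median correction is +14.1 kcal/mol, four in five from +12.9 kcal/mol to +14.9 kcal/mol; here it lies inside that range. Among these reactions a correction of +14.1 kcal/mol brought the electronic barrier to the one in free energy, within a margin of 1.2 kcal/mol, in at least four cases in five. For this reaction the sum is 34.2 kcal/mol, the computed barrier 34.8 kcal/mol: a gap of 0.6 kcal/mol, inside the margin.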